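Question: by which of four ring closures do `N#C[C:4]1=[CH:8][CH:7]=[CH:5]C1` and `C[CH:6]=[O:1]` combine, and how high is each barrier?

Begin with the groups on the reacting atoms. In the five-membered ring, C4 carries the cyano group and is joined to the ring's methylene carbon; C5, the other end of the diene, carries a hydrogen and is joined to the same methylene carbon. C8 and C7 lie between them. In the aldehyde, C6 carries the methyl group and a hydrogen, and O1 carries nothing further.

The fork lies in which end meets which. In the two ortho paths C4-C6 forms and C5-O1 forms. In the two meta paths C5-C6 forms and C4-O1 forms. In every path the bond between C7 and C8 rises to a double bond, and the diene's double bonds C4-C8 and C5-C7 and the carbonyl bond C6-O1 drop to single bonds. Each pairing comes in an endo and an exo shape, which gives four products: exo ortho `C[C@@H]1O[C@H]2C=C[C@]1(C#N)C2`, endo meta `C[C@@H]1O[C@]2(C#N)C=C[C@H]1C2`, exo meta `C[C@H]1O[C@]2(C#N)C=C[C@H]1C2` and endo ortho `C[C@H]1O[C@H]2C=C[C@]1(C#N)C2`. The reacting atoms form a ring of six atoms in each case.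

From the structures alone the forecaster reasoned that the cyano group should decide the pairing. It reasoned that in the ortho paths negative character would gather at C4, where the cyano group could spread it. The forecaster thought that in the meta paths the charges would land the wrong way round, so the ortho barriers should be the lower ones. Between the shapes the forecaster expected that exo would be slightly easier in both pairings, since it thought the methyl group could offer nothing to an endo arrangement.

For the energies, the level is ωB97M-V/def2-TZVP//B3LYP-D3(BJ)/def2-SVP in the gas phase and the energies are given in electronic energy, unless something else is named; a barrier is counted from the separated molecules. On the order of the four barriers, the blind forecast that the barriers would rise in the order the exo ortho path, the endo ortho path, the exo meta path and the endo meta path does not hold: in rising order of the barrier in electronic energy above the separated molecules at ωB97M-V/def2-TZVP//B3LYP-D3(BJ)/def2-SVP in the gas phase: the endo ortho path, 21.5 kcal/mol; the exo ortho path, 23.0 kcal/mol; the endo meta path, 25.2 kcal/mol; the exo meta path, 26.3 kcal/mol. Among the ortho pair, the endo ortho path is favoured over the exo ortho path, of the paths computed, and the barrier in electronic energy above the separated molecules at ωB97M-V/def2-TZVP//B3LYP-D3(BJ)/def2-SVP in the gas phase of the endo ortho path lies 1.5 kcal/mol below that of the exo ortho path. Across the pairings, the barrier in electronic energy above the separated molecules at ωB97M-V/def2-TZVP//B3LYP-D3(BJ)/def2-SVP in the gas phase of the endo ortho path lies 3.7 kcal/mol below that of the endo meta path. The whole set spans a range of 4.8 kcal/mol between the lowest and the highest value of the barrier in electronic energy above the separated molecules at ωB97M-V/def2-TZVP//B3LYP-D3(BJ)/def2-SVP in the gas phase in the series.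

What sets the transition states apart? As to the terms used, bond orders are Wiberg bond orders in the IAO basis and charges are IAO charges, at B3LYP-D3(BJ)/def2-SVP. On position along the path, the transition state is central in all four paths. For the two new bonds, at the transition state of the endo ortho path, C4-C6 and C5-O1 are about equally far along, and at the transition state of the exo ortho path, C4-C6 and C5-O1 are about equally far along. In the other pairing, C5-C6 is further along than C4-O1 at the transition state of the endo meta path, and at the transition state of the exo meta path, C4-O1 is less advanced than C5-C6. The four can be set side by side, in rising order of the synchronicity at the transition state: the exo meta path, 0.77, and the endo meta path, 0.79, about the same; the exo ortho path, 0.99, and the endo ortho path, 1.00, about the same. The oxygen atom is next, in rising order of the charge on O1 at the transition state: the exo meta path, -0.47 e, and the endo meta path, -0.46 e, about the same; the endo ortho path, -0.43 e, and the exo ortho path, -0.43 e, about the same.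

Among the four paths, in every pair that differs in both, the lower barrier in electronic energy above the separated molecules at ωB97M-V/def2-TZVP//B3LYP-D3(BJ)/def2-SVP in the gas phase goes with the less negative charge on O1 at the transition state; in two further pairs the barrier differs though that charge does not.

Now the product side, in rising order of the reaction energy in electronic energy between the separate, relaxed molecules of the two sides at ωB97M-V/def2-TZVP//B3LYP-D3(BJ)/def2-SVP in the gas phase: the endo ortho path, -8.5 kcal/mol, and the exo ortho path, -8.3 kcal/mol, about the same; the endo meta path, -6.0 kcal/mol, and the exo meta path, -5.9 kcal/mol, about the same.

Among the four paths, in every pair that differs in both, the lower barrier in electronic energy above the separated molecules at ωB97M-V/def2-TZVP//B3LYP-D3(BJ)/def2-SVP in the gas phase goes with the lower reaction energy between the separate, relaxed molecules of the two sides; in two further pairs the barrier differs though the reaction energy does not.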